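`O[c:1]1o[cH:2][c:9](O)[c:5]1O`

Which bonds have to be made and broken between C1, C2, C5 and C9 in this step: `O[c:1]1o[cH:2][c:9](O)[c:5]1O>>O[C@:1]12O[C@H:2]1[C:9](O)=[C:5]2O`? The steps of one class all share one pattern of changing bonds between the same elements; in this step a carbon-carbon bond forms, an aromatic carbon-carbon bond becomes a double bond, two aromatic carbon-carbon bonds become single bonds and two aromatic carbon-oxygen bonds become single bonds; the members are steps that start from one molecule, taken from a public data set and computed anew. In the steps of one class the same bonds change and the same ones share an atom; the members have at most 10 non-hydrogen atoms. Look at the left side with me. You have a furan ring: the ring oxygen is bonded to C1 and C2, and the carbon chain runs from C1 through C5 and C9 to C2. What sits on these atoms? C1, C5 and C9 each bear a hydroxy group, and C2 bears a hydrogen. Which bond is new? C1-C2 forms, across the ring, between the two carbons that flank the ring oxygen. What becomes of the others? C1-C5 drops to a single bond, C9-C2 drops to a single bond, and C5-C9 rises to a double bond. Does any bond break outright? None does. And the product? It holds two new rings that share C1-C2: a three-membered ring of C1, C2 and the oxygen, and a four-membered ring of C1, C2, C9 and C5. C1 now bears a hydroxy group, the oxygen, C2 and C5; C2 bears a hydrogen, the oxygen, C1 and C9; C5 and C9 each carry a hydroxy group on the new double bond. Both barriers count from the minimum at the reactant end of the path, at B3LYP-D3(BJ)/def2-SVP in the gas phase, with geometries and harmonic frequencies of that level; in this class one molecule passes through the saddle point. The energy that vibrations keep at absolute zero, the zero-point energy, differs between starting point and saddle point: that difference is added to the electronic barrier. -1.5 kcal/mol: that is the correction of this step, whose barrier is 80.1 kcal/mol in electronic energy and 78.6 kcal/mol with zero-point energy. -2.8 kcal/mol is the median correction over 57 of the class's steps, and -3.2 kcal/mol to -2.1 kcal/mol holds four in five of them; the step told here lies over that range. To estimate a further step of this class, take 2.8 kcal/mol off its electronic barrier and expect to be within 0.7 kcal/mol, as for at least four in five counted steps. Here: 77.3 kcal/mol with the median correction, 78.6 kcal/mol by the calculation: 1.3 kcal/mol apart, outside the margin.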